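A: How much stands between this open chain and its ring? The step is `C[C:2]#[N+:3][C-:6](Br)[C:9](C)=[O:8]>>C[c:2]1[n:3][c:6](Br)[c:9](C)[o:8]1`.

B: What do you call it?

A: The step drawn here, read from left to right, is a ring closure of a C-acyl nitrile ylide to an oxazole.

B: Then read the left side for me. What sits on the reacting atoms?

A: C2 carries a methyl group and is triple-bonded to N3, which bears the formal plus charge. C6 bears the formal minus charge and the bromine. C9 carries another methyl group and is double-bonded to O8.

B: And what has to change to reach the right side?

A: The product is a five-membered ring. C2-O8 is the new bond that closes it, and no bond breaks as drawn. C9-O8 drops to a single bond, and C6-C9 gains double-bond character. C2-N3 starts triple and ends inside the ring.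

B: How close do C2 and O8 have to come for the transition state?

A: The optimised structure has a C2-O8 distance of 2.44 Å at the transition state, against a C2-O8 distance of 1.36 Å at the product end of the path.

B: How far has each bond moved at that point?

A: By bond order is meant the Wiberg bond order in the IAO basis, by charge the IAO charge, at B3LYP-D3(BJ)/def2-SVP. The transition state has a bond order of 0.18 for C2-O8 at the transition state, and C2-O8 has made 12% of its change in bond order. The other bonds show a bond order of 1.15 for C6-C9, a bond order of 2.10 for C2-N3 and a bond order of 1.65 for C9-O8.

B: Where does that place it on the path?

A: The transition state is early.

B: Do the charges on the two closing atoms shift on the way there?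

A: C2 has a charge of 0.08 e on C2 at the reactant end of the path, then a charge of 0.16 e on C2 at the transition state. O8 has a charge of -0.44 e on O8 at the reactant end of the path, then a charge of -0.45 e on O8 at the transition state.

B: Now my opening question. How high is the climb?

A: Barriers are counted from the minimum at the reactant end of the path; unless something else is named they are given in free energy (low modes after Grimme, 1 M), in the gas phase, at ωB97M-V/def2-TZVP//B3LYP-D3(BJ)/def2-SVP. The calculation gives a 2.0 kcal/mol barrier in free energy (low modes after Grimme, 1 M) above the minimum at the reactant end of the path at ωB97M-V/def2-TZVP//B3LYP-D3(BJ)/def2-SVP in the gas phase.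

B: Does a continuum of acetonitrile change that?

A: Going from the gas phase to the SMD (solvation model based on density) continuum model of acetonitrile at B3LYP-D3(BJ)/def2-SVP, in electronic energy, raises the barrier, counted from the reactant at its lowest located minimum, by 1.3 kcal/mol.

B: And where does the step end?

A: The ring closure comes out with a reaction energy in free energy (low modes after Grimme, 1 M) between the minima at the two ends of the path at ωB97M-V/def2-TZVP//B3LYP-D3(BJ)/def2-SVP in the gas phase that comes to -46.9 kcal/mol.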